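Groups at the reacting atoms, straight from the drawing: `C[CH:7]=[N+:1]=[N-:4].C/[CH:9]=[N:8]/c1ccc(F)cc1>>C[C@H:7]1[N:1]=[N:4][N:8](c2ccc(F)cc2)[C@H:9]1C`. The step drawn here, read from left to right, is a 1,3-dipolar cycloaddition of a diazo compound to an imine.

Diazo side: C7 carries one methyl group and one hydrogen. The chain runs C7, N1, N4, drawn with a C7-N1 double bond and an N1-N4 double bond, a formal plus charge on N1 and a formal minus charge on N4. N4 is the end of the chain and bears no substituent.

Imine side: C9 carries one methyl group and one hydrogen, and N8 carries a phenyl ring with a fluorine para to N8. The C9-N8 double bond is drawn E, with the methyl group on C9 and the aryl ring on N8 on opposite sides of it.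

Now the bonds. Two bonds form: C7-C9 joins the two carbons, and N4-N8 joins the end nitrogen of the diazo chain to the imine nitrogen. C7-N1 drops to a single bond, and C9-N8 drops to a single bond. N1-N4 is drawn double on both sides of the arrow. At the saddle point the reacting atoms C7, N1, N4, N8 and C9 form a ring of five atoms.

The product holds a five-membered ring of two carbons and three nitrogens, and it has no formal charges as drawn. C7 and C9 are now neighbouring stereocentres, each bearing its methyl group and its hydrogen, and N8 bears the aryl ring and two ring bonds.

In this class two molecules meet at the saddle point; level, geometries and harmonic frequencies: B3LYP-D3(BJ)/def2-SVP; ideal gases, 298.15 K, 1 atm each; barriers count from the separated molecules. A Gibbs free energy of activation adds to the electronic barrier the changes in zero-point energy, thermal enthalpy and, times minus the temperature, entropy. A correction of +14.8 kcal/mol leads from 12.3 kcal/mol in electronic energy to 27.1 kcal/mol in free energy. By itself the entropy term is +13.9 kcal/mol: two molecules that moved freely are one unit at the saddle point, and that motion is now vibration. Over 54 counted reactions of the class: a median of +14.7 kcal/mol, +13.8 kcal/mol to +15.8 kcal/mol for four in five; here it lies inside that range. Adding 14.7 kcal/mol to the electronic barrier of each of these reactions gave the one in free energy to within 1.1 kcal/mol in at least four cases in five: the margin to keep. Here: 27.0 kcal/mol by the sum, 27.1 kcal/mol by the calculation: 0.1 kcal/mol apart, inside the margin.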